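What can be trusted from the start is the drawing. The methoxy member runs `CO/[CH:3]=[CH:4]/[CH:5]=[CH2:2].FC(F)[CH:9]=[O:6]>>CO[C@H:3]1[CH:4]=[CH:5][CH2:2][C@@H:9](C(F)F)[O:6]1`, and the hydrogen member runs `[CH2:2]=[CH:5][CH:4]=[CH2:3].FC(F)[CH:9]=[O:6]>>FC(F)[C@@H:9]1[CH2:2][CH:5]=[CH:4][CH2:3][O:6]1`. The partner in both is the aldehyde `[O:6]=[CH:9]C(F)F`. Two bonds form, C2-C9 and C3-O6, while C9-O6, C2-C5 and C3-C4 drop to single bonds and C5-C4 rises to a double bond. The product in each case holds a ring of six atoms. One thing differs: C3 carries a methoxy group in one member and a hydrogen in its place in the other. C3 is itself an atom that gains a bond, the new bond to O6.

What should that group do to the barrier? The forecaster reasoned that the difluoromethyl group would pull density from the carbonyl carbon, so that electrons would flow from the diene toward the carbonyl. The forecaster reasoned that the oxygen lone pair of the methoxy group would push density along the chain to C2. The forecaster expected C2 to meet the electrophilic carbon C9 as a favorable match. The forecaster concluded that the methoxy member would have the lower barrier, and it guessed a definite size for the gap.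

Any energy needs its frame: the level is ωB97M-V/def2-TZVP//B3LYP-D3(BJ)/def2-SVP in the gas phase, the energies are given in electronic energy and a barrier is counted from the separated molecules, unless something else is named. The blind forecast that the methoxy member would have the lower barrier holds: the barrier in electronic energy above the separated molecules at ωB97M-V/def2-TZVP//B3LYP-D3(BJ)/def2-SVP in the gas phase for the methoxy member, 12.0 kcal/mol, is lower than that for the hydrogen member, 19.5 kcal/mol. On the width of the gap, the blind forecast of 5.0 kcal/mol for the gap by which the methoxy member would lie below the other, both barriers taken in electronic energy above the separated molecules at ωB97M-V/def2-TZVP//B3LYP-D3(BJ)/def2-SVP in the gas phase, came out 2.5 kcal/mol too small. The difference to keep in view is plain: the barrier in electronic energy above the separated molecules at ωB97M-V/def2-TZVP//B3LYP-D3(BJ)/def2-SVP in the gas phase of the methoxy member lies 7.5 kcal/mol below that of the hydrogen member.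

What do the two transition states look like? The group stands on C3. The bond to ask about next is C3-O6. C3-O6 at the transition state of the methoxy member, 2.24 Å, is longer than that bond at the transition state of the hydrogen member, 2.10 Å. How much of its change in bond order has that bond made? For these figures, bond orders are Wiberg bond orders in the IAO basis, at B3LYP-D3(BJ)/def2-SVP. The share of its change in bond order that C3-O6 has made at the transition state of the hydrogen member, 32%, is larger than that at the transition state of the methoxy member, 21%.

The other forming bond needs the same two checks. C2-C9 at the transition state of the hydrogen member, 2.03 Å, is longer than that bond at the transition state of the methoxy member, 1.99 Å. The share of its change in bond order that C2-C9 has made at the transition state of the hydrogen member, 46%, and that at the transition state of the methoxy member, 47%, are about the same. Which of the two bonds is further along in the methoxy member? C2-C9 is further along than C3-O6 at the transition state of the methoxy member. And where on the path do the transition states stand? The transition state is early in both members.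

Where does each reaction end? The reaction energy in electronic energy between the separate, relaxed molecules of the two sides at ωB97M-V/def2-TZVP//B3LYP-D3(BJ)/def2-SVP in the gas phase for the hydrogen member, -33.9 kcal/mol, is higher than that for the methoxy member, -35.3 kcal/mol. What of the barriers at the level used for the geometries? The barrier in electronic energy above the separated molecules at B3LYP-D3(BJ)/def2-SVP in the gas phase for the methoxy member, 6.1 kcal/mol, is lower than that for the hydrogen member, 13.8 kcal/mol.

Does the barrier go along with the C3-O6 distance at the transition state here?

In this pair the lower barrier in electronic energy above the separated molecules at ωB97M-V/def2-TZVP//B3LYP-D3(BJ)/def2-SVP in the gas phase goes with the longer C3-O6 distance at the transition state.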